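Let us begin with what we can draw on the board. The 2-fluorophenyl member runs like this: `[CH2:4]=[NH+:7][CH2-:9].Fc1ccccc1[C:1]#[CH:8]>>Fc1ccccc1[C:1]1=[CH:8][CH2:4][NH:7][CH2:9]1`. The three-atom partner `[CH2:4]=[NH+:7][CH2-:9]` has a methylene end on each side of N7, C4 and C9. The alkyne `[CH:8]#[C:1]c1ccccc1F` has a hydrogen on C8 and the aryl ring on C1. We make C4-C8 and C9-C1, and those two new bonds close a ring of five atoms. In the drawing, C4-N7 drops to a single bond and C8-C1 drops to a double bond.

Now we make the one change. The second alkyne is `[CH:8]#[C:1]c1c(F)c(F)c(F)c(F)c1F`, with the pentafluorophenyl group in place of the 2-fluorophenyl group. The group stands on C1, an atom that gains a bond. Its ring carries a fluorine at both positions ortho to C1, while the 2-fluorophenyl ring carries one there.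

From the structures alone, the forecaster reasoned that the fluorines would pull electron density out of the triple bond through C1. Five of them should do this to a greater degree than one, and the pentafluorophenyl alkyne should be the better acceptor. The ortho fluorines on both sides of C1 might cost something as C9 approaches, but the forecaster judged that the electronic pull would outweigh this. The forecaster concluded that the pentafluorophenyl member would have the lower barrier and named a gap in advance.

The level is ωB97M-V/def2-TZVP//B3LYP-D3(BJ)/def2-SVP in the gas phase, the energies are given in electronic energy and a barrier is counted from the separated molecules, unless something else is named. Concerning the direction of the effect, the blind forecast that the pentafluorophenyl member would have the lower barrier holds: the barrier in electronic energy above the separated molecules at ωB97M-V/def2-TZVP//B3LYP-D3(BJ)/def2-SVP in the gas phase for the pentafluorophenyl member, -2.2 kcal/mol, is lower than that for the 2-fluorophenyl member, -0.4 kcal/mol. The blind forecast of 3.0 kcal/mol for the gap by which the pentafluorophenyl member would lie below the other, both barriers taken in electronic energy above the separated molecules at ωB97M-V/def2-TZVP//B3LYP-D3(BJ)/def2-SVP in the gas phase, came out 1.2 kcal/mol too large, which counts as a hit. Putting the pair on one scale, the barrier in electronic energy above the separated molecules at ωB97M-V/def2-TZVP//B3LYP-D3(BJ)/def2-SVP in the gas phase of the 2-fluorophenyl member lies 1.8 kcal/mol above that of the pentafluorophenyl member.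

Now we look at each transition state. The bond orders are of Wiberg's kind, in the IAO basis and the charges are IAO charges, at B3LYP-D3(BJ)/def2-SVP. The transition state is early in both members.

The group stands on C1. The new bond at that atom is C9-C1, and its partner is C4-C8. The two members are about the same in the mean share of their change in bond order that the two forming bonds have made, the charge on C4, the charge on C9 and the charge on C1, all at the transition state.

We turn to the other end of the triple bond, C8, the carbon that bears the hydrogen. The charge on C8 at the transition state of the pentafluorophenyl member, -0.20 e, is more positive than that at the transition state of the 2-fluorophenyl member, -0.23 e.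

How evenly do the two new bonds come along? The synchronicity at the transition state of the 2-fluorophenyl member, 0.82, is larger than that at the transition state of the pentafluorophenyl member, 0.76.

And where does the step end? We arrive at `Fc1ccccc1C1=CCNC1` in one member and `Fc1c(F)c(F)c(C2=CCNC2)c(F)c1F` in the other. The reaction energy in electronic energy between the separate, relaxed molecules of the two sides at ωB97M-V/def2-TZVP//B3LYP-D3(BJ)/def2-SVP in the gas phase for the pentafluorophenyl member, -88.8 kcal/mol, and that for the 2-fluorophenyl member, -88.4 kcal/mol, are about the same.

Let us go back to the barriers for one last comparison. The barrier in electronic energy above the separated molecules at B3LYP-D3(BJ)/def2-SVP in the gas phase for the 2-fluorophenyl member, -3.0 kcal/mol, is higher than that for the pentafluorophenyl member, -5.1 kcal/mol.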